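`C/[N+:5]([CH2-:6])=[CH:8]/[C:3](C)=O.O=[N+]([O-])[CH:2]=[CH2:4]`

What happens to the barrier and the transition state of this cycloaddition when the group on C2 is nitro in one member and methylseleno in the other? The dipole `C/[N+:5]([CH2-:6])=[CH:8]/[C:3](C)=O` carries a methyl group on N5 and an acetyl group on C8, while C6 is a bare methylene end. The nitro member's alkene `O=[N+]([O-])[CH:2]=[CH2:4]` bears its nitro group on C2, and C4 is the unsubstituted end; the methylseleno member's alkene `C[Se][CH:2]=[CH2:4]` bears methylseleno on the same carbon. Drawn for the nitro member, the reaction is `C/[N+:5]([CH2-:6])=[CH:8]/[C:3](C)=O.O=[N+]([O-])[CH:2]=[CH2:4]>>C[N:5]1[CH2:6][CH2:4][C@@H:2]([N+](=O)[O-])[C@H:8]1[C:3](C)=O`. Two bonds form, C8-C2 and C6-C4, and they close the ring of `C[C:3](=O)[C@@H:8]1[C@H:2]([N+](=O)[O-])[CH2:4][CH2:6][N:5]1C`. The one change sits directly on a reacting atom, at one end of the new bond C8-C2.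

The forecaster reasoned that the electronic character of the group on C2 would be the decisive variable. The forecaster expected the nitro group to pull down the alkene's empty orbital and to leave C4 short of electrons for the nucleophilic end C6. The methylseleno group was thought to raise that orbital and to push electron density onto C4, which would set an electron-rich carbon against C6. The forecaster concluded that the nitro member would have the lower barrier and guessed the size of the gap.

Here the level is ωB97M-V/def2-TZVP//B3LYP-D3(BJ)/def2-SVP in the gas phase, energies are told in electronic energy and a barrier is measured from the separated molecules, save where something else is named. Each member's transition state is the exo one; the endo paths are not compared here. Now the order of the two members. The blind forecast that the nitro member would have the lower barrier holds: the barrier in electronic energy above the separated molecules at ωB97M-V/def2-TZVP//B3LYP-D3(BJ)/def2-SVP in the gas phase for the nitro member, -0.9 kcal/mol, is lower than that for the methylseleno member, 5.4 kcal/mol. Going from nitro to methylseleno on C2, the barrier in electronic energy above the separated molecules at ωB97M-V/def2-TZVP//B3LYP-D3(BJ)/def2-SVP in the gas phase of the methylseleno member lies 6.3 kcal/mol above that of the nitro member. On the size of the gap, the blind forecast of 9.0 kcal/mol for the gap by which the nitro member would lie below the other, both barriers taken in electronic energy above the separated molecules at ωB97M-V/def2-TZVP//B3LYP-D3(BJ)/def2-SVP in the gas phase, came out 2.7 kcal/mol too large.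

For the transition states, the bond orders are of Wiberg's kind, in the IAO basis, at B3LYP-D3(BJ)/def2-SVP. The group stands on C2. The bond to ask about then is C8-C2, the new bond that ends on that carbon. C8-C2 at the transition state of the nitro member, 2.72 Å, is shorter than that bond at the transition state of the methylseleno member, 2.86 Å. And how far has it come? The share of its change in bond order that C8-C2 has made at the transition state of the nitro member, 15%, and that at the transition state of the methylseleno member, 17%, are about the same. Next comes C6-C4, the new bond at the unsubstituted end C4. C6-C4 at the transition state of the nitro member, 2.28 Å, is longer than that bond at the transition state of the methylseleno member, 2.08 Å, and the share of its change in bond order that C6-C4 has made at the transition state of the methylseleno member, 44%, is larger than that at the transition state of the nitro member, 32%. Within each member, C6-C4 is further along than C8-C2 at the transition state of the nitro member, and C6-C4 is further along than C8-C2 at the transition state of the methylseleno member. The transition state is early in both members. At the end of the step, the reaction energy in electronic energy between the separate, relaxed molecules of the two sides at ωB97M-V/def2-TZVP//B3LYP-D3(BJ)/def2-SVP in the gas phase for the nitro member, -58.1 kcal/mol, is lower than that for the methylseleno member, -56.4 kcal/mol.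

And the C6-C4 distance at the transition state against the barrier?

In this pair the lower barrier in electronic energy above the separated molecules at ωB97M-V/def2-TZVP//B3LYP-D3(BJ)/def2-SVP in the gas phase goes with the longer C6-C4 distance at the transition state.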